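The forecaster could see the two drawn structures, the bonds that change, the method and the medium. It could see no energy, no length and no bond order from the calculation. The reactant is `CO/[CH:1]=[CH:8]\[O:6][CH2:2][CH:5]=[CH2:9]` and the product is `CO[C@@H:1]([CH2:9][CH:5]=[CH2:2])[CH:8]=[O:6]`.

What do the structures alone say? In the reactant O6 links the vinyl carbon C8 to the allyl methylene C2. C1 carries the methoxy group and is double-bonded to C8. At the other end of the chain C5 is double-bonded to C9. In the product C1 is bonded to C9, where the new bond C1-C9 forms, while O6-C2 breaks. C8-O6 rises to a double bond and makes the aldehyde. C2-C5 rises to a double bond, C1-C8 drops to a single bond, and C5-C9 drops to a single bond. The six reacting atoms C1, C8, O6, C2, C5 and C9 close a ring at the transition state, and its shape is a chair.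

How high did the forecaster think the climb would be? The forecaster reasoned from the parent ether without the methoxy group and from the barrier it assumed for that parent. It expected the cleavage of the ether bond to run in front of the carbon-carbon bond formation. The forecaster thought that the methoxy group on C1 would stabilise the character developing at that bond-forming terminus, so it expected the barrier to come out somewhat below that of the parent. In the forecaster's view the methoxy group could find room in the chair without trouble.

What geometry did it picture? The forecaster expected a stretched carbon-oxygen bond and a still longer carbon-carbon contact. It thought that the methoxy group on C1 would extend the forming bond a little. The forecaster judged that both changes would stand about midway, so it expected a central transition state.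

Now the forming bond. The optimised saddle point has C1-C9 at 2.45 Å at the transition state, against C1-C9 at 1.55 Å at the product end of the path. On this distance, the blind forecast of 2.20 Å for C1-C9 at the transition state was 0.25 Å too short.

Next the breaking bond. It starts as O6-C2 at 1.42 Å at the reactant end of the path, and the saddle point shows O6-C2 at 2.00 Å at the transition state. The forecast of 1.95 Å for O6-C2 was 0.05 Å too short, which counts as a hit.

How far have the two bonds come in terms of bonding? A word on terms is needed here: by bond order is meant the Wiberg bond order in the IAO basis, by charge the IAO charge, at B3LYP-D3(BJ)/def2-SVP. The calculation finds C1-C9 with a bond order of 0.25 at the transition state and O6-C2 with a bond order of 0.39. Read as progress, C1-C9 has covered 26% of the way to its product bond order, and O6-C2 has covered 59% of the way to its product bond order. The four bonds of the ring that only change their order show C8-O6 with a bond order of 1.40, C2-C5 with a bond order of 1.42 and C1-C8 with a bond order of 1.41, and beside them stands C5-C9 with a bond order of 1.54. As for the course of the reaction, the path runs in one stage.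

Where on the path does the transition state lie? On average the two forming and breaking bonds stand at 42% of their change in bond order at the transition state. Regarding its position, the blind forecast that the transition state would be central holds: the transition state is central.

What remains is the energy. The convention comes once: what follows is electronic energy at ωB97M-V/def2-TZVP on geometries from B3LYP-D3(BJ)/def2-SVP in the gas phase wherever nothing else is named, with each barrier counted from the minimum at the reactant end of the path. The product side of the rearrangement comes out with a reaction energy of -15.1 kcal/mol in electronic energy between the minima at the two ends of the path at ωB97M-V/def2-TZVP//B3LYP-D3(BJ)/def2-SVP in the gas phase. For the way up to the chair the computed value is a barrier of 29.8 kcal/mol in electronic energy above the minimum at the reactant end of the path at ωB97M-V/def2-TZVP//B3LYP-D3(BJ)/def2-SVP in the gas phase. For that height, the blind forecast of 27.0 kcal/mol for the barrier in electronic energy above the minimum at the reactant end of the path at ωB97M-V/def2-TZVP//B3LYP-D3(BJ)/def2-SVP in the gas phase was 2.8 kcal/mol too low.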